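Let us put on the board what the forecaster has to work with. It has the two structures, the bonds that change, the level, the medium and the question. It has no number from the calculation: no energy, no distance, no bond order. We look at the same drawing now: `COC[C@@H:7]([CH:4]=[CH2:9])[N+:8](C)(C)[O-:3]>>COC/[CH:7]=[CH:4]\[CH2:9][O:3][N:8](C)C`.

As drawn, from left to right, this step is a [2,3]-Meisenheimer rearrangement of an allylic amine oxide.

Read the left side slowly. C7 is a stereocentre that carries a methoxymethyl group, a hydrogen, N8 and the vinyl unit made of C4 and C9. N8 carries two methyl groups and O3, with a formal plus on nitrogen and a formal minus on oxygen. On the right side O3 sits between C9 and N8, the formal charges are gone, and the double bond stands between C7 and C4. So C9-O3 forms and C7-N8 breaks, while C4-C7 rises to a double bond and C9-C4 drops to a single bond.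

What would somebody with only this drawing say? The forecaster reasoned that the substituents were mild. It assumed that no strongly conjugating group on the allyl fragment would shift the barrier. The forecaster pictured oxygen reaching C9 as nitrogen leaves C7. It expected C7-N8 to be stretched beyond its normal length, and it expected C9-O3 to be similar but slightly shorter. The forecaster concluded that the bond changes would be balanced enough to make the transition state central.

Now we open the calculation, and we take the breaking bond. The optimised structures give a C7-N8 distance of 1.56 Å at the reactant end of the path and a C7-N8 distance of 2.23 Å at the transition state. The forecast of 2.15 Å for C7-N8 was 0.08 Å too short, which counts as a hit.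

Next we write up the forming bond, reading from the other end of the path. Here the calculation has a C9-O3 distance of 1.42 Å at the product end of the path and a C9-O3 distance of 2.23 Å at the transition state. On this distance, the forecast of 2.05 Å for C9-O3 was 0.18 Å too short.

How high does the saddle point stand? We need a convention on the board before we write any energy. The setting, unless another is named: electronic energy, ωB97M-V/def2-TZVP//B3LYP-D3(BJ)/def2-SVP, the gas phase, with a barrier measured from the minimum at the reactant end of the path. We put the whole column of barriers down in one go. With the saddle point and the minima on both sides kept as optimised at B3LYP-D3(BJ)/def2-SVP, the barrier in electronic energy above the minimum at the reactant end of the path in the gas phase comes to 12.5 kcal/mol at B3LYP-D3(BJ)/def2-SVP, 23.5 kcal/mol at M06-2X/6-31G(d), 23.9 kcal/mol at M06-2X/def2-TZVP, 17.2 kcal/mol at PBE0-D3(BJ)/def2-TZVP and 22.9 kcal/mol at ωB97M-V/def2-TZVP. The blind forecast of 21.5 kcal/mol for the barrier in electronic energy above the minimum at the reactant end of the path at ωB97M-V/def2-TZVP//B3LYP-D3(BJ)/def2-SVP in the gas phase was 1.4 kcal/mol too low, which counts as a hit. Across the whole path, the calculation arrives at a reaction energy that comes to -12.6 kcal/mol between the minima at the two ends of the path, in electronic energy at ωB97M-V/def2-TZVP//B3LYP-D3(BJ)/def2-SVP in the gas phase.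

What does the saddle point itself look like, and where has the charge gone by then? We define our terms again before we answer. By bond order is meant the Wiberg bond order in the IAO basis, by charge the IAO charge, at B3LYP-D3(BJ)/def2-SVP. On oxygen we have -0.70 e on O3 at the reactant end of the path and -0.46 e on O3 at the transition state. On nitrogen we have 0.28 e on N8 at the reactant end of the path and 0.16 e on N8 at the transition state. At one end of the allyl unit we find -0.28 e on C9 at the reactant end of the path and -0.20 e on C9 at the transition state. At the other end we find -0.03 e on C7 at the reactant end of the path and -0.11 e on C7 at the transition state.

Now the bonds. For the pair drawn as forming and breaking, the saddle point carries a bond order of 0.29 for C9-O3 and a bond order of 0.32 for C7-N8. Inside the allyl unit, the same structure has a bond order of 1.38 for C4-C7 and a bond order of 1.57 for C9-C4.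

How far has each bond come? C9-O3 has made 29% of its change in bond order, and C7-N8 has made 63% of its change in bond order. The two forming and breaking bonds have made 46% of their change in bond order on average. The path has a single stage, and along the path C9-O3 lags behind C7-N8. The calculation also assigns a synchronicity of 0.63 at the transition state. The blind forecast that the transition state would be central holds: the transition state is central.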